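`C[B:7](C)[O:1][CH:3]=[CH2:6].Fc1cc(F)cc([CH:5]=[O:4])c1`

The ring that carries all the bond changes here has six atoms, B7, O1, C3, C6, C5 and O4, and the reaction as drawn is `C[B:7](C)[O:1][CH:3]=[CH2:6].Fc1cc(F)cc([CH:5]=[O:4])c1>>C[B:7](C)[O:4][C@H:5](c1cc(F)cc(F)c1)[CH2:6][CH:3]=[O:1]`. As drawn, from left to right, this step is an aldol addition of a boron enolate to an aldehyde over a ring of six in which boron passes from the enolate's oxygen to the aldehyde's.

Take the drawing atom by atom. In the left partner, B7 carries two methyl groups and is bonded to O1. O1 is bonded to C3, whose double bond runs to the methylene end, C6. The other partner is an aldehyde: C5 is double-bonded to O4 and carries a benzene ring with two fluorines. Two bonds form, C6-C5 and B7-O4, and one breaks, O1-B7. O4-C5 drops to a single bond, C6-C3 drops to a single bond, and C3-O1 rises to a double bond. On the right-hand side, O1 is the oxygen of an aldehyde at C3, B7 with its two methyl groups is bonded to O4, and C5 is a stereocentre. The saddle point in the calculation has the six ring atoms in a chair.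

A chemist planning this step wants one figure for the barrier, and that raises some plain questions. How high is the saddle point? Which figure goes in the notebook, the electronic one or one of the free energies? How far apart do the kinds of energy lie, and what does the standard state do to the figure?

Start with the convention: the level is ωB97M-V/def2-TZVP//B3LYP-D3(BJ)/def2-SVP in the gas phase, the energies are given in electronic energy and a barrier is counted from the separated molecules, unless something else is named. On that footing the calculation arrives at a barrier that comes to 3.9 kcal/mol in electronic energy above the separated molecules at ωB97M-V/def2-TZVP//B3LYP-D3(BJ)/def2-SVP in the gas phase.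

Now go through the kinds of energy one at a time. With zero-point energy, the step has a barrier that comes to 6.2 kcal/mol in electronic energy with zero-point energy above the separated molecules at ωB97M-V/def2-TZVP//B3LYP-D3(BJ)/def2-SVP in the gas phase. Enthalpy is next, with a barrier that comes to 5.0 kcal/mol in enthalpy above the separated molecules at ωB97M-V/def2-TZVP//B3LYP-D3(BJ)/def2-SVP in the gas phase. Free energy opens with a barrier that comes to 20.8 kcal/mol in free energy (harmonic, 1 atm) above the separated molecules at ωB97M-V/def2-TZVP//B3LYP-D3(BJ)/def2-SVP in the gas phase. Counted as a shift, at B3LYP-D3(BJ)/def2-SVP in the gas phase, free energy (harmonic, 1 atm) in place of electronic energy raises the barrier, counted from the separated molecules, by 16.9 kcal/mol. With the low modes handled after Grimme, the same saddle point has a barrier that comes to 21.4 kcal/mol in free energy (low modes after Grimme, 1 atm) above the separated molecules at ωB97M-V/def2-TZVP//B3LYP-D3(BJ)/def2-SVP in the gas phase.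

One choice remains on the free energies. The standard state of a free energy for dissolved molecules is the fixed concentration of each species to which that free energy refers. On the molar scale, the harmonic treatment brings a barrier that comes to 18.9 kcal/mol in free energy (harmonic, 1 M) above the separated molecules at ωB97M-V/def2-TZVP//B3LYP-D3(BJ)/def2-SVP in the gas phase. With low modes after Grimme, the molar scale brings a barrier that comes to 19.5 kcal/mol in free energy (low modes after Grimme, 1 M) above the separated molecules at ωB97M-V/def2-TZVP//B3LYP-D3(BJ)/def2-SVP in the gas phase.

Where does the step lead? The path shows a reaction energy of -18.7 kcal/mol in electronic energy between the minima at the two ends of the path at B3LYP-D3(BJ)/def2-SVP in the gas phase. The step ends with a reaction energy of -20.9 kcal/mol in electronic energy between the minima at the two ends of the path at ωB97M-V/def2-TZVP//B3LYP-D3(BJ)/def2-SVP in the gas phase.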